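Which groups sit on the reacting atoms of `[CH3:3][OH:4].CC(C)OC[C:6](C)=[O:8]>>[CH2:3]=[O:4].CC(C)OC[C@H:6](C)[OH:8]`? C3 carries O4 and three hydrogens, one of them H3, and O4 carries H4. C6 carries the carbonyl oxygen O8, a methyl group and a methylene group, whose oxygen leads on to an isopropyl group. What must change? H3-C6 and H4-O8 form, H3-C3 and O4-H4 break, C3-O4 rises to a double bond and C6-O8 drops to a single bond. As drawn, from left to right, this step is an uncatalysed transfer of two hydrogens from an alcohol to a carbonyl group.

What would such a step cost? One would expect trouble for a step with no metal or acid to polarise the carbonyl group. The forecaster reasoned that C6 would be only weakly electrophilic and that H3 would leave an unactivated carbon as a hydride. The forecaster judged that both partners would have to distort strongly. For the overall energy, the forecaster reasoned that the two halves would oppose each other. The forecaster argued that the alkyl groups on C6 would stabilise the carbonyl group and shrink what the reduction returns. The whole step should then cost energy.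

What does a number refer to here? Unless something else is named, an energy here is an electronic energy at ωB97M-V/def2-TZVP on geometries from B3LYP-D3(BJ)/def2-SVP in the gas phase, and a barrier is counted from the separated molecules.

How high is the saddle point, then? The calculation finds a barrier of 31.2 kcal/mol in electronic energy above the separated molecules at ωB97M-V/def2-TZVP//B3LYP-D3(BJ)/def2-SVP in the gas phase. The blind forecast of 46.0 kcal/mol for the barrier in electronic energy above the separated molecules at ωB97M-V/def2-TZVP//B3LYP-D3(BJ)/def2-SVP in the gas phase was 14.8 kcal/mol too high.

Is the bare electronic figure the one to trust? Zero-point energy is the vibrational energy that a molecule keeps even in its lowest state. With it, the count arrives at a barrier of 29.0 kcal/mol in electronic energy with zero-point energy above the separated molecules at ωB97M-V/def2-TZVP//B3LYP-D3(BJ)/def2-SVP in the gas phase. Enthalpy comes next, with a barrier of 27.9 kcal/mol in enthalpy above the separated molecules at ωB97M-V/def2-TZVP//B3LYP-D3(BJ)/def2-SVP in the gas phase. What does free energy say? Here the saddle point stands at a barrier of 41.1 kcal/mol in free energy (harmonic, 1 atm) above the separated molecules at ωB97M-V/def2-TZVP//B3LYP-D3(BJ)/def2-SVP in the gas phase. And how much hangs on the low modes? Their treatment yields a barrier of 41.4 kcal/mol in free energy (low modes after Grimme, 1 atm) above the separated molecules at ωB97M-V/def2-TZVP//B3LYP-D3(BJ)/def2-SVP in the gas phase. Does the standard state matter? The answer comes as a barrier of 39.2 kcal/mol in free energy (harmonic, 1 M) above the separated molecules at ωB97M-V/def2-TZVP//B3LYP-D3(BJ)/def2-SVP in the gas phase. Both changes at once bring a barrier of 39.5 kcal/mol in free energy (low modes after Grimme, 1 M) above the separated molecules at ωB97M-V/def2-TZVP//B3LYP-D3(BJ)/def2-SVP in the gas phase.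

From where does the count start? The two partners can meet in a complex, and that minimum is a zero of its own. From there the calculation has a barrier of 38.8 kcal/mol in electronic energy above the complex of the two partners at ωB97M-V/def2-TZVP//B3LYP-D3(BJ)/def2-SVP in the gas phase. The same saddle point then shows a barrier of 37.5 kcal/mol in free energy (harmonic, 1 M) above the complex of the two partners at ωB97M-V/def2-TZVP//B3LYP-D3(BJ)/def2-SVP in the gas phase. How far apart do the two zeros lie? Counted from the complex of the two partners the barrier in electronic energy at B3LYP-D3(BJ)/def2-SVP in the gas phase is 12.2 kcal/mol higher than counted from the separated molecules. Keep basis-set superposition in mind: with a double-zeta basis, partners that sit close use each other's basis functions, so the complex and the saddle point both come out a few kcal/mol too low relative to the separated molecules.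

Where does the step lead? The path ends with a reaction energy of 9.3 kcal/mol in electronic energy between the minima at the two ends of the path at ωB97M-V/def2-TZVP//B3LYP-D3(BJ)/def2-SVP in the gas phase. The geometry method shows a reaction energy of 10.8 kcal/mol in electronic energy between the minima at the two ends of the path at B3LYP-D3(BJ)/def2-SVP in the gas phase. The other count brings a reaction energy of 5.4 kcal/mol in electronic energy between the separate, relaxed molecules of the two sides at ωB97M-V/def2-TZVP//B3LYP-D3(BJ)/def2-SVP in the gas phase. The blind forecast of 7.0 kcal/mol for the reaction energy in electronic energy between the separate, relaxed molecules of the two sides at ωB97M-V/def2-TZVP//B3LYP-D3(BJ)/def2-SVP in the gas phase was 1.6 kcal/mol too high, which counts as a hit.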